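I look first at what sits on the reacting atoms in `O=[N+]([O-])c1ccc(/[CH:1]=[CH:9]/[CH2:8][O:4][C:3](C(F)(F)F)=[NH:2])cc1>>O=[N+]([O-])c1ccc([C@H:1]([NH:2][C:3](C(F)(F)F)=[O:4])[CH:9]=[CH2:8])cc1`. C1 carries a para-nitrophenyl ring. C1 and C9 share the alkene double bond. C8 is a methylene carbon bound to O4. C3 carries a trifluoromethyl group. N2 bears one hydrogen and is double-bonded to C3.

The step drawn here, read from left to right, is a [3,3]-sigmatropic rearrangement of an allylic imidate to an amide (the Overman type).

Now the bonds. N2-C1 forms. O4-C8 breaks. C3-O4 rises to a double bond. N2-C3 drops to a single bond. C8-C9 rises to a double bond. C9-C1 drops to a single bond. At the transition state the reacting atoms form a ring of six atoms, and its shape is a chair.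

How high should the climb be? The forecaster reasoned that the transition state would carry partial positive charge on the allyl fragment at C1. The nitrophenyl ring on C1 should resist that charge, which would keep the barrier above a simple alkyl case. The trifluoromethyl group on C3 was expected to pull the other way only modestly.

And the overall energy? The forecaster reasoned that swapping a carbon-nitrogen double bond and a carbon-oxygen single bond for a carbon-oxygen double bond and a carbon-nitrogen single bond would be strongly downhill. It thought the amide would help further. It reasoned that the lost conjugation between alkene and ring would work against this. The step should still be clearly exothermic.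

Now I fix the terms. The setting, unless another is named: electronic energy, ωB97M-V/def2-TZVP//B3LYP-D3(BJ)/def2-SVP, the gas phase, with a barrier measured from the reactant at its lowest located minimum.

I take the climb first. The calculation gives a 37.1 kcal/mol barrier at ωB97M-V/def2-TZVP//B3LYP-D3(BJ)/def2-SVP in the gas phase, in electronic energy, above the reactant at its lowest located minimum. The blind forecast of 28.0 kcal/mol for the barrier in electronic energy above the reactant at its lowest located minimum at ωB97M-V/def2-TZVP//B3LYP-D3(BJ)/def2-SVP in the gas phase was 9.1 kcal/mol too low.

Where do I count from? The reactant minimum at the end of the path is a starting point of its own. Counting from it, I have a 36.9 kcal/mol barrier at ωB97M-V/def2-TZVP//B3LYP-D3(BJ)/def2-SVP in the gas phase, in electronic energy, above the minimum at the reactant end of the path.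

Next I keep the geometries and change the level. The level of the geometries themselves yields a 32.6 kcal/mol barrier at B3LYP-D3(BJ)/def2-SVP in the gas phase, in electronic energy, above the reactant at its lowest located minimum. I hold that as my reference. With B3LYP-D3(BJ)/def2-SVP as the reference, B3LYP-D3(BJ)/def2-TZVP//B3LYP-D3(BJ)/def2-SVP gives a barrier, counted from the reactant at its lowest located minimum, that is 1.7 kcal/mol lower, in electronic energy in the gas phase. I try one more functional. With B3LYP-D3(BJ)/def2-SVP as the reference, ωB97X-D/def2-TZVP//B3LYP-D3(BJ)/def2-SVP gives a barrier, counted from the reactant at its lowest located minimum, that is 5.2 kcal/mol higher, in electronic energy in the gas phase.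

Last I swap the surroundings of the same saddle point. At B3LYP-D3(BJ)/def2-SVP, in electronic energy, a conductor-like polarizable continuum model of acetonitrile in place of the gas phase lowers the barrier, counted from the reactant at its lowest located minimum, by 2.5 kcal/mol. The other model of that solvent comes next: at B3LYP-D3(BJ)/def2-SVP, in electronic energy, the SMD (solvation model based on density) continuum model of acetonitrile in place of the gas phase lowers the barrier, counted from the reactant at its lowest located minimum, by 2.5 kcal/mol. Then I turn to the second solvent. At B3LYP-D3(BJ)/def2-SVP, in electronic energy, a conductor-like polarizable continuum model of toluene in place of the gas phase lowers the barrier, counted from the reactant at its lowest located minimum, by 1.3 kcal/mol. Its other model comes next: at B3LYP-D3(BJ)/def2-SVP, in electronic energy, the SMD (solvation model based on density) continuum model of toluene in place of the gas phase lowers the barrier, counted from the reactant at its lowest located minimum, by 1.1 kcal/mol.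

What remains is where the step leads. The step shows a -10.6 kcal/mol reaction energy at ωB97M-V/def2-TZVP//B3LYP-D3(BJ)/def2-SVP in the gas phase, in electronic energy, between the minima at the two ends of the path. The path also has a -11.3 kcal/mol reaction energy at B3LYP-D3(BJ)/def2-SVP in the gas phase, in electronic energy, between the minima at the two ends of the path. The two species show a -12.4 kcal/mol reaction energy at ωB97M-V/def2-TZVP//B3LYP-D3(BJ)/def2-SVP in the gas phase, in electronic energy, between the reactant and the product, each at its lowest located minimum. The blind forecast of -17.0 kcal/mol for the reaction energy in electronic energy between the reactant and the product, each at its lowest located minimum at ωB97M-V/def2-TZVP//B3LYP-D3(BJ)/def2-SVP in the gas phase was 4.6 kcal/mol too low.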